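The question: which bonds change in the step `C[C:6](=O)[C:9](=[O:7])[NH2:8]>>C[C:6](=O)[O+:7]=[C-:9][NH2:8]`, and how high is its barrier in each of two kinds of calculation? This step is classed by the bonds that change in it: a carbon-oxygen bond forms and a carbon-carbon bond breaks; the other members are steps that start from one molecule, taken from two public data sets and computed anew, that share this pattern. Membership goes by the changing bonds and by which of them share an atom, not by what else the molecule bears; the largest member has 9 non-hydrogen atoms. The reactant is pyruvamide, an open chain in which a ketone and a primary amide stand side by side. C6 is the ketone carbon: it carries a methyl group and its own carbonyl oxygen, and it is bonded directly to C9. C9 is the amide carbon, carrying the carbonyl oxygen O7 and the amino nitrogen N8, which holds two hydrogens. The bond that breaks, C6-C9, is the one between the two carbonyl carbons; the bond that forms, C6-O7, joins the ketone carbon to the amide oxygen. At the saddle point C6, C9 and O7 form a three-membered ring, and N8 lies outside it. In the product, an isomer of the reactant, O7 bears a positive formal charge and links the acetyl carbon C6 to C9, and C9 bears a negative formal charge with N8 as its one other neighbour. Barriers from the minimum at the reactant end of the path, in electronic energy, in the gas phase, on geometries optimised at B3LYP-D3(BJ)/def2-SVP. Between B3LYP/def2-SVP and B3LYP-D3(BJ)/def2-SVP this step's barrier moves by +1.0 kcal/mol: from 58.5 kcal/mol to 59.5 kcal/mol. The 46 steps of its class computed alike show +0.4 kcal/mol in the median for that change, eight of ten between -0.1 kcal/mol and +0.8 kcal/mol: this step lies over the upper end of that span. In the median the class hardly moves, by +0.4 kcal/mol: what matters is the allowance; for a next step of this class computed alike, add the class's median to its barrier at B3LYP/def2-SVP and allow 0.5 kcal/mol either way for the barrier at B3LYP-D3(BJ)/def2-SVP: it held in eight of ten or more of these steps. With nothing added this step's barriers at B3LYP/def2-SVP and at B3LYP-D3(BJ)/def2-SVP lie 1.0 kcal/mol apart; once the median is added the distance is 0.6 kcal/mol (the sum: 58.9 kcal/mol): outside the allowance. This step is one of the 46 steps counted.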